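`C[C:8]1=[C:4](C(F)(F)F)[CH2:3][C:9](=O)[O:7][CH2:2]1>>C[C:8]([C:4](C(F)(F)F)=[CH2:3])=[CH2:2].O=[C:9]=[O:7]`

`CC(=O)O[C:4]1=[C:8](C)[CH2:2][O:7][C:9](=O)[CH2:3]1>>CC(=O)O[C:4]([C:8](C)=[CH2:2])=[CH2:3].O=[C:9]=[O:7]`

The two reactions shown share their class: either one, taken from left to right as drawn, is a retro-hetero-Diels-Alder loss of carbon dioxide from a 3,6-dihydro-2-pyranone to a diene.

A single group separates the two structures: C4 carries a trifluoromethyl group in the trifluoromethyl member and an acetoxy group, attached through its ester oxygen, in the acetoxy member. Each left-hand side is one molecule, built on a six-membered ring that contains a carbonyl group. The ring runs through C2, O7, C9, C3, C4 and C8 in that sequence, with the C4-C8 double bond as its one carbon-carbon double bond. Each right-hand side holds two molecules: carbon dioxide, which contains C9 and O7, and an open-chain diene with C2 and C3 as its methylene ends. In both reactions, C3-C9 and C2-O7 are gone on the right-hand side. That side has double bonds at C3-C4, C8-C2 and O7-C9, each a single bond on the left, and C4-C8 is now single. The changed group stands on C4 on both sides, directly on an atom whose bonds to C3 and C8 change. C4 is next to C3, one end of the broken C3-C9, and C2-O7 lies further off, beyond C8. On the right-hand side, the group belongs to the diene.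

What is compared throughout is the electronic reaction energy in the gas phase; lower means more negative or less positive, and a lower member is named only where the two differ by more than 1.0 kcal/mol; structures are not part of the comparison: reactants and products are those optimised at B3LYP-D3(BJ)/def2-SVP for both levels; either member's reaction energy is a difference between the separate, relaxed molecules of the two sides: right-hand side less left-hand side.

The trifluoromethyl member has a reaction energy of 3.1 kcal/mol at B3LYP-D3(BJ)/def2-SVP, the acetoxy member one of 4.3 kcal/mol: a difference of 1.2 kcal/mol, and the trifluoromethyl member lies lower.

Taken at ωB97M-V/def2-TZVP, the reaction energy is 1.7 kcal/mol in the trifluoromethyl member's case and 2.9 kcal/mol in the acetoxy member's; the difference comes to 1.2 kcal/mol, and the lower value belongs to the trifluoromethyl member.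

On paper, the acetoxy member's reaction forwards and the trifluoromethyl member's backwards add up to an exchange, whose energy is the acetoxy member's reaction energy less the trifluoromethyl member's.

From B3LYP-D3(BJ)/def2-SVP to ωB97M-V/def2-TZVP, -1.4 kcal/mol is the shift of the trifluoromethyl member's reaction energy and -1.4 kcal/mol that of the acetoxy member's: the difference stays at +1.2 kcal/mol, the same to the tenth.

For this class the count runs over 387 pairs, which draw on 306 reactions: by size, reaction energies shift by 1.3 kcal/mol in the median and differences change by 0.4 kcal/mol; eight in ten differences change by no more than 1.2 kcal/mol; ranking is possible at B3LYP-D3(BJ)/def2-SVP for 285 pairs: at ωB97M-V/def2-TZVP the ranking comes out the same in 254, opposite in none, too close to call in 31; this pair was itself counted.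

If the pair is a new one of this class, take the difference as it stands at B3LYP-D3(BJ)/def2-SVP and use that value at ωB97M-V/def2-TZVP: eight pairs out of ten stay within 1.2 kcal/mol; of the 285 ranked pairs the ranking survives in 254; the 0.4 kcal/mol of a difference compares with 1.3 kcal/mol for a reaction energy on its own: at least double; the counts compare one setting with the other and give no verdict on either level.

The rule holds exactly here: the difference is the same to the tenth at both settings; and the trifluoromethyl member keeps the lower reaction energy from B3LYP-D3(BJ)/def2-SVP to ωB97M-V/def2-TZVP.

How often such an estimate holds was counted on some computed cases of the class; for further cases it may hold less often.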